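The ring of `CCC[C:2]1=[CH:9][C:5](=O)[C@H:7]1OC` has four atoms, and a sceptic begins by asking what sits on each of them. C7 carries a methoxy group and one hydrogen, and it is bonded to C2 and to C5. C5 is the carbonyl carbon. C2 bears a propyl chain and is drawn double to C9, which carries one hydrogen.

The reaction as drawn is `CCC[C:2]1=[CH:9][C:5](=O)[C@H:7]1OC>>CCC/[C:2]([CH:9]=[C:5]=O)=[CH:7]\OC`. The step drawn here, read from left to right, is an electrocyclic ring opening of a cyclobutenone to a vinylketene.

What has to change on the way? C5-C7 breaks, and the ring is gone. C5-C9 rises to a double bond, C2-C7 rises to a double bond, and C9-C2 drops to a single bond. The methoxy group stays on C7 and the propyl chain stays on C2.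

A drawing leaves the energies open. How high is the saddle point between these two structures? Does a barrier mean anything apart from the level that produced it? And where does the product stand against the reactant?

The saddle point and the minima on both sides were optimised at B3LYP-D3(BJ)/def2-SVP, and the other levels here are single points on those geometries. Unless something else is named, an energy here is an electronic energy at B3LYP-D3(BJ)/def2-SVP in the gas phase and a barrier is counted from the reactant at its lowest located minimum. On that footing the calculation finds a 22.3 kcal/mol barrier above the reactant at its lowest located minimum, in electronic energy at B3LYP-D3(BJ)/def2-SVP in the gas phase.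

What do the single points say of the same saddle point? The next one brings a 23.2 kcal/mol barrier above the reactant at its lowest located minimum, in electronic energy at PBE0-D3(BJ)/def2-TZVP//B3LYP-D3(BJ)/def2-SVP in the gas phase. The remaining one yields a 25.5 kcal/mol barrier above the reactant at its lowest located minimum, in electronic energy at ωB97M-V/def2-TZVP//B3LYP-D3(BJ)/def2-SVP in the gas phase.

The two ends of the step need the same care. For their balance the optimisation level gives a reaction energy of -3.9 kcal/mol between the reactant and the product, each at its lowest located minimum, in electronic energy at B3LYP-D3(BJ)/def2-SVP in the gas phase. The next single point brings a reaction energy of -0.6 kcal/mol between the reactant and the product, each at its lowest located minimum, in electronic energy at PBE0-D3(BJ)/def2-TZVP//B3LYP-D3(BJ)/def2-SVP in the gas phase. The remaining one yields a reaction energy of -0.8 kcal/mol between the reactant and the product, each at its lowest located minimum, in electronic energy at ωB97M-V/def2-TZVP//B3LYP-D3(BJ)/def2-SVP in the gas phase.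

How far does each single point stand from the level of the geometry, barrier against barrier? In electronic energy in the gas phase, the change from B3LYP-D3(BJ)/def2-SVP to PBE0-D3(BJ)/def2-TZVP//B3LYP-D3(BJ)/def2-SVP moves the barrier, counted from the reactant at its lowest located minimum, by 0.9 kcal/mol: the two values count as about the same. For the remaining single point, in electronic energy in the gas phase, the change from B3LYP-D3(BJ)/def2-SVP to ωB97M-V/def2-TZVP//B3LYP-D3(BJ)/def2-SVP raises the barrier, counted from the reactant at its lowest located minimum, by 3.2 kcal/mol.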